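Which molecules stand on the two sides of this step, and which bonds between labelled atoms are gone or new on the product side?

In `COC(=O)[C:5]1=[C:4](C(F)(F)F)[C@H:6]2[C:10](Cl)=[CH:11][C@@H:9]1[C:3](=O)[O:2]2>>O=[C:3]=[O:2].COC(=O)[c:5]1[cH:9][cH:11][c:10](Cl)[cH:6][c:4]1C(F)(F)F`, a trifluoromethyl group on C4 and a chlorine on C10 sit next to C6, and a methyl ester group on C5 sits next to C9.

The step drawn here, read from left to right, is a retro-Diels-Alder loss of carbon dioxide from the bicyclic adduct of a 2-pyrone and an alkyne.

The reactant `COC(=O)[C:5]1=[C:4](C(F)(F)F)[C@@H:6]2[O:2][C:3](=O)[C@H:9]1[CH:11]=[C:10]2Cl` is bicyclic: C6 and C9 are its bridgeheads, each carrying one hydrogen, and its bridges are O2 with C3, C4 with C5, and C10 with C11. C3 also carries a carbonyl oxygen. The product side holds two molecules: carbon dioxide, `O=[C:3]=[O:2]`, and a substituted benzene, `COC(=O)[c:5]1[cH:9][cH:11][c:10](Cl)[cH:6][c:4]1C(F)(F)F`. Two bonds break, C9-C3 and C6-O2. C3, O2 and the carbonyl oxygen make up the carbon dioxide, in which O2-C3 rises to a double bond. No pair of atoms on the product side is bonded that was unbonded in the reactant. C4, C5, C6, C9, C10 and C11 make up the benzene ring. In that ring C9-C11, C9-C5, C10-C6 and C6-C4, drawn single in the reactant, gain double-bond character, and C5-C4 and C11-C10, drawn double there, give up part of theirs. On the ring, the chlorine on C10 stands para to the ester group on C5, and the trifluoromethyl group on C4 stands ortho to it.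

A single level serves throughout, B3LYP-D3(BJ)/def2-SVP in the gas phase, for geometries and harmonic frequencies too; a reaction energy here is the product side's energy less the reactant side's, taken between the separate, relaxed molecules of the two sides; the class is one in which one molecule becomes two; 298.15 K, every species an ideal gas at 1 atm. This step has an electronic reaction energy of -48.4 kcal/mol; in free energy it stands at -61.4 kcal/mol: a correction of -13.0 kcal/mol. By itself the entropy term is -11.6 kcal/mol: each of the two products has translation and rotation of its own, where the one reactant had a single share; the rest of the correction, -1.4 kcal/mol, is zero-point energy and thermal enthalpy. Across all classes, over 8,144 computed steps in which one molecule becomes two (none larger than 24 non-hydrogen atoms), the correction has a median of -15.1 kcal/mol, and four in five lie between -17.1 kcal/mol and -13.3 kcal/mol; where no class is known, take 15.1 kcal/mol off the electronic reaction energy and keep a margin of 2.0 kcal/mol. The margin is too narrow for some kinds of splitting, though, which take off about 18 kcal/mol. Set apart as this class, 367 counted steps show a median correction of -13.5 kcal/mol, with -14.4 kcal/mol to -12.9 kcal/mol for four in five; this step lies inside that range. With the class known, take 13.5 kcal/mol off a further step's electronic reaction energy to get the one in free energy, with a margin of 0.9 kcal/mol, as far as that range reaches from the median; the margins told here describe the correction's spread, not the reaction energy's accuracy. The coarser rule, worked on this step, gives -63.5 kcal/mol where the calculation has -61.4 kcal/mol: 2.1 kcal/mol apart, outside the coarser rule's margin of 2.0 kcal/mol. The class's rule, worked likewise: -48.4 kcal/mol less 13.5 kcal/mol gives -61.9 kcal/mol, 0.5 kcal/mol from the computed -61.4 kcal/mol, inside the class's margin of 0.9 kcal/mol; of the two the class's rule lands nearer.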